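Which bonds change in this step, `[CH3:7][OH:9].C1CC([N:1]=[CH2:3])C1>>[CH2:7]=[O:9].C1CC([NH:1][CH3:3])C1`, and what do the two molecules turn into?

The step drawn here, read from left to right, is an uncatalysed transfer of two hydrogens from an alcohol to an imine.

The bonds to make are H7-C3 and H9-N1, and the bonds to break are H7-C7 and O9-H9. The alcohol is methanol, `[CH3:7][OH:9]`, in which C7 carries three hydrogens, H7 among them, and O9 carries H9. The imine `[CH2:3]=[N:1]C1CCC1` has a double bond between N1 and C3. C3 is a methylene end with two hydrogens, and N1 is joined to one carbon of a four-membered ring. C7-O9 rises to a double bond, which gives formaldehyde, `[CH2:7]=[O:9]`, with two hydrogens on C7. C3-N1 drops to a single bond in the amine `[CH3:3][NH:1]C1CCC1`, where C3 is a methyl carbon with three hydrogens and N1 carries one hydrogen.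

Nothing was optimised in a solvent model: the gas-phase geometries are kept, and the energy in such a model is computed on them as they are; each barrier stands above the separated molecules; the barriers told here are electronic energies, all at B3LYP-D3(BJ)/def2-SVP. This step has a barrier of 17.7 kcal/mol in the gas phase and one of 19.0 kcal/mol in a conductor-like polarizable continuum model of acetonitrile, a shift of +1.3 kcal/mol with the change of medium. With 167 steps of this class counted, a median shift of +1.3 kcal/mol is found, and a span of +0.6 kcal/mol to +1.9 kcal/mol for eight of ten; this step belongs to those counted and lies within that span. If a further step of this class is in question, the estimate of the barrier in the conductor-like model of acetonitrile is the value in the gas phase plus 1.3 kcal/mol; the margin that goes with the estimate is 0.7 kcal/mol (so far does the span reach from its median); the margin takes up the spread of the shift: how near a continuum model comes to a real solvent is another matter; more than half of the median shift is margin here (0.7 kcal/mol of 1.3 kcal/mol): the direction carries to a further step, the size much less so. Put to this step, the rule gives 17.7 kcal/mol plus 1.3 kcal/mol, or 19.0 kcal/mol: to the tenth the barrier computed in the conductor-like model of acetonitrile; without the 1.3 kcal/mol of the rule the gap is 1.3 kcal/mol. B3LYP-D3(BJ)/def2-SVP puts this step's gas-phase barrier too low: on the same geometries ωB97M-V/def2-TZVP gives 29.3 kcal/mol.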